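What does the step `[CH:4]#[N+:1][CH2-:7].CCCC[C:5]#[CH:3]>>CCCC[C:5]1=[CH:3][CH2:7][N:1]=[CH:4]1` build, and where does it stand within its class? On the left, the nitrile ylide carries one hydrogen on C4 and two on C7, with N1 between these carbons, and the alkyne carries one hydrogen on C3 and a butyl chain on C5. As drawn, N1 bears a formal positive charge and C7 a formal negative charge. The step drawn here, read from left to right, is a 1,3-dipolar cycloaddition of a nitrile ylide to an alkyne. Two new bonds appear on the product side: C4-C5 forms and C7-C3 forms. None of the drawn bonds breaks. C5-C3, triple in the alkyne, is a double bond in the product, and the carbon-nitrogen triple bond of the ylide is a double bond there as well. The product is one neutral molecule with a five-membered ring. In it, C7 is a methylene carbon bonded to N1 and C3, and C5 bears the butyl chain. Electronic energies in the gas phase are used throughout; the geometries come from B3LYP-D3(BJ)/def2-SVP and stay the same at both levels; a reaction energy is the difference between the separate, relaxed molecules of the two sides. From B3LYP/def2-SVP to B3LYP-D3(BJ)/def2-SVP this step's reaction energy goes from -85.9 kcal/mol to -91.5 kcal/mol; that is a shift of -5.6 kcal/mol. Among the 296 steps counted for this class, the same change of level shifts the reaction energy by -7.3 kcal/mol in the median, by -9.4 kcal/mol to -5.8 kcal/mol in eight of ten; this step, one of those counted, lies over that span. Given a further step of the class, the class's rule gives that step's reaction energy at B3LYP-D3(BJ)/def2-SVP as the one at B3LYP/def2-SVP less 7.3 kcal/mol, with a margin of 2.1 kcal/mol (how far that span reaches from its median); what the margin covers is the shift's spread among the counted steps, not the error of either level. This step by the rule: -85.9 kcal/mol less 7.3 kcal/mol comes to -93.2 kcal/mol; at B3LYP-D3(BJ)/def2-SVP the calculation gives -91.5 kcal/mol, 1.7 kcal/mol away, inside the margin; since the margin is the span's longer side, a step beyond the end nearer the median can still lie inside it.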